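Read the bonds off this drawing, `C[C:7](C#N)=[N+:9]=[N-:6].Cl[C:1]#[CH:3]>>C[C@@:7]1(C#N)[N:9]=[N:6][C:1](Cl)=[CH:3]1`: which ones have to be made, between which labelled atoms, and which ones have to be broken? On the left you have two molecules, the diazo compound `C[C:7](C#N)=[N+:9]=[N-:6]` and the alkyne `Cl[C:1]#[CH:3]`, and on the right you have one ring, `C[C@@:7]1(C#N)[N:9]=[N:6][C:1](Cl)=[CH:3]1`. As drawn, from left to right, this step is a 1,3-dipolar cycloaddition of a diazo compound to an alkyne.

Now count with me. Two bonds form: C7-C3 and N6-C1. How many bonds break as drawn? None: every pair of atoms joined on the left is still joined on the right. What changes among the bonds that stay? C7-N9 drops to a single bond. C3-C1 drops to a double bond. Between N9 and N6 you see a double bond on both sides of the arrow, so the drawing gives you no change to name there.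

What sits on the reacting atoms? Take the diazo compound. C7 is its carbon end: it carries a methyl group and a cyano group, and it is double-bonded to N9. N9 stands in the middle of the chain with a formal plus charge, and N6 stands at the end with a formal minus charge. Now take the alkyne. C1 carries the chlorine and C3 carries a hydrogen, so its two carbons differ. Which end goes where? The labels tell you: C7 meets C3, the carbon with the hydrogen, and N6 meets C1, the carbon with the chlorine. The cyano group is a neighbour of C7 and has no bond on your list of changes; the same goes for the methyl group.

Walk round the ring on the right: C7, N9, N6, C1, C3, and back to C7. That is a ring of five atoms, and it carries no formal charges. It holds one double bond between N9 and N6 and another between C1 and C3. The chlorine stays on C1, next to N6. C7 has four different neighbours there: the methyl group, the cyano group, N9 and C3, and the drawing gives it one configuration.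

At the saddle point the reacting atoms C7, C3, C1, N6 and N9 form a ring of five atoms.

Counted from the complex of the two partners, the energies are electronic, at B3LYP-D3(BJ)/def2-SVP in the gas phase; how far a bond has come is measured by the share made of its change in Wiberg bond order from end to end of the path. This step's barrier is 18.9 kcal/mol and its reaction energy -47.0 kcal/mol. The saddle point has C7-C3 at 2.27 Å (bond order 0.27) and N6-C1 at 2.30 Å (bond order 0.24). On the mean the two forming bonds have come 25% of their way at the saddle point; the 233 steps of its class computed alike show a median of 27%, eight of ten between 23% and 30%: this step lies inside that span. Halved at the median of their reaction energies, -44.0 kcal/mol, these steps show a median of 25% at the saddle points of the more downhill half and of 28% in the other half: in this class the bonds have come less far at the saddle points of the more downhill steps; this step is of the more downhill half. Three classes computed alike, in the order of their median reaction energies, each with that median and with the median of how far the bonds have come at its saddle points: this step's class, 233 steps: -44.0 kcal/mol, 27%; a retro-Diels-Alder loss of an alkene from a bicyclooctadiene to an arene, 43 steps: -10.3 kcal/mol, 50%; a 1,3-dipolar cycloaddition of nitrous oxide to an alkene, 71 steps: +0.9 kcal/mol, 42%. Within 4 points of the median of this step's class: there lie eight of ten or more of its steps, and so much a next step of the class has to allow for; less far the more downhill that next step is. At the more reliable ωB97M-V/def2-TZVP the median reaction energy for the 1,3-dipolar cycloaddition of nitrous oxide to an alkene would be about -5 kcal/mol in place of +0.9 kcal/mol, so over half of the steps counted for it are downhill, not uphill.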